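When `C[C@H:7]1[CH:6]=[C:3](C[Si](C)(C)C)[CH2:9][N:4]=[N:8]1` loses dinitrogen, how high is the barrier on each of its two paths, the one to the E-alkene and the one to the Z-alkene, and how do their transition states compare?

The groups on the reacting atoms come first. C7 carries a methyl group and one hydrogen, and it is bonded to N8. C9 is a methylene group bonded to N4, and N4 and N8 are joined by a double bond. C3 carries the trimethylsilylmethyl group and stands between C9 and C6. C6 carries one hydrogen and links C3 to C7, and C3 and C6 are joined by a double bond. The starting molecule is a six-membered ring with two neighbouring nitrogen atoms.

Both paths change the same bonds. C7-N8 breaks and C9-N4 breaks, and N4 and N8 leave as `N#N`. C7-C6 rises to a double bond, C3-C9 rises to a double bond and C6-C3 drops to a single bond. The paths go by the geometry of the new double bond between C6 and C7. The E-alkene path is `C[Si](C)(C)C[C:3]1=[CH:6][C@H:7](C)[N:8]=[N:4][CH2:9]1>>C[Si](C)(C)C[C:3](/[CH:6]=[CH:7]/C)=[CH2:9].[N:4]#[N:8]` and the Z-alkene path is `C[Si](C)(C)C[C:3]1=[CH:6][C@H:7](C)[N:8]=[N:4][CH2:9]1>>C[Si](C)(C)C[C:3](/[CH:6]=[CH:7]\C)=[CH2:9].[N:4]#[N:8]`.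

From the structures alone, the forecaster reasoned that the methyl group on C7 would decide between the two paths. An outward swing of that methyl group as the ring opens should give the E-alkene, and an inward swing should give the Z-alkene. The inward methyl group would be driven toward the hydrogens on C9 and toward the region of the C3 substituent. The outward methyl group would escape into open space. The trimethylsilylmethyl group was thought to be too remote from C7 to tell the paths apart. The forecaster reasoned that the strongly downhill loss of dinitrogen would bring an early transition state, and it reasoned that the methyl group would then feel only part of the contact present in the Z-alkene. The forecaster expected that the E-alkene path would have the lower barrier, and it judged that the gap would be clear but moderate.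

What follows is electronic energy at ωB97M-V/def2-TZVP on geometries from B3LYP-D3(BJ)/def2-SVP in the gas phase wherever nothing else is named, with each barrier counted from the reactant at its lowest located minimum. The blind forecast that the E-alkene path would have the lower barrier holds: the barrier in electronic energy above the reactant at its lowest located minimum at ωB97M-V/def2-TZVP//B3LYP-D3(BJ)/def2-SVP in the gas phase on the Z-alkene path, 18.7 kcal/mol, is higher than that on the E-alkene path, 12.9 kcal/mol. On the size of the separation, the blind forecast of 2.5 kcal/mol for the gap by which the E-alkene path would lie below the other, both barriers taken in electronic energy above the reactant at its lowest located minimum at ωB97M-V/def2-TZVP//B3LYP-D3(BJ)/def2-SVP in the gas phase, came out 3.3 kcal/mol too small.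

The E-alkene path is favoured over the Z-alkene path, of the paths computed, and the barrier in electronic energy above the reactant at its lowest located minimum at ωB97M-V/def2-TZVP//B3LYP-D3(BJ)/def2-SVP in the gas phase of the E-alkene path lies 5.8 kcal/mol below that of the Z-alkene path.

Next come the transition states themselves, with C7-N8 and C9-N4 as the two breaking bonds. The bond orders are of Wiberg's kind, in the IAO basis, at B3LYP-D3(BJ)/def2-SVP. The two paths are about the same in the mean share of their change in bond order that the two breaking bonds have made, the share of its change in bond order that C7-N8 has made and the synchronicity, all at the transition state. Within each path, C7-N8 and C9-N4 are about equally far along at the E-alkene transition state, and likewise C9-N4 and C7-N8 are about equally far along at the Z-alkene transition state. Taken by itself, C9-N4 allows one comparison of its own: the share of its change in bond order that C9-N4 has made at the Z-alkene transition state, 42%, is larger than that at the E-alkene transition state, 36%.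

From the transition states the account moves to the products, the two dienes with their dinitrogen. The reaction energy in electronic energy between the separate, relaxed molecules of the two sides at ωB97M-V/def2-TZVP//B3LYP-D3(BJ)/def2-SVP in the gas phase on the Z-alkene path, -31.2 kcal/mol, is higher than that on the E-alkene path, -34.7 kcal/mol.

The same two transition states can also be read at the level that supplied their geometries. The barrier in electronic energy above the reactant at its lowest located minimum at B3LYP-D3(BJ)/def2-SVP in the gas phase on the Z-alkene path, 14.5 kcal/mol, is higher than that on the E-alkene path, 9.4 kcal/mol.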